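What happens to the boron in `C[B:2](C)[CH2:6]/[CH:1]=[CH:8]\c1ccccc1>>C[B:2](C)[C@H:8](c1ccccc1)[CH:1]=[CH2:6]`, and how much energy does that cost?

Let us start with the drawing, reading the left side of the arrow. B2 carries two methyl groups and sits on the methylene carbon C6. C6 is joined to C1, C1 is double-bonded to C8, and C8 carries the phenyl ring. On the right side, B2 sits on C8, next to that same phenyl ring, and C6 has become a terminal methylene end double-bonded to C1. The drawing therefore asks for two changes at boron: B2-C8 forms and B2-C6 breaks. Along the chain, C1-C8 drops to a single bond and C6-C1 rises to a double bond. As drawn, from left to right, this step is a 1,3-borotropic shift of an allylboron compound.

From the structures alone, one would expect the empty p orbital on boron to overlap with the pi system of the alkene. That overlap should let the boron slide across the three carbons. The forecaster pictured a cyclic arrangement with the old and new carbon-boron bonds partly present at once. It reasoned that nothing would need to break fully before something formed, so it expected a single event with one transition state. The forecaster reasoned that the phenyl group would lose its conjugation with the double bond and that this would raise the barrier. The phenyl group should also support delocalised allylic character at the transition state. The forecaster weighed these two effects against each other to reach a figure for the barrier. Bond breaking and bond making should be coupled through the same cyclic array, so the two changes would run together with the transition state near the middle of the path.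

Now let us walk along the path. Energies are given in electronic energy at B3LYP-D3(BJ)/def2-SVP in the gas phase, unless something else is named, and a barrier is counted from the minimum at the reactant end of the path. Bond orders are Wiberg bond orders in the IAO basis and charges are IAO charges.

How many stages does the path run through? The blind forecast that the path would run in one stage holds: the path has a single stage.

Where does the transition state lie? The transition state comes at 57% of the stretch of the path in which the bonds change. At that saddle point, look at B2 with its two carbons, C8 and C6: 57% into the stretch of the path in which the bonds change, the electronic energy at B3LYP-D3(BJ)/def2-SVP in the gas phase stands at 16.1 kcal/mol above the minimum at the reactant end of the path; B2-C8 is 1.83 Å long (bond order 0.58), B2-C6 is 1.88 Å long (0.53).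

Judged by its bonds, what kind of transition state is this? The blind forecast that the transition state would be central holds: judged by how far the bond changes have come at the transition state, 54% on average (under 40% early, over 60% late), the transition state is central; the per cent of the stretch says where it lies on the way, which is another measure.

How high is the climb? The calculation gives a 13.1 kcal/mol barrier in electronic energy above the minimum at the reactant end of the path at ωB97M-V/def2-TZVP//B3LYP-D3(BJ)/def2-SVP in the gas phase. Beside it stands a 16.1 kcal/mol barrier in electronic energy above the minimum at the reactant end of the path at B3LYP-D3(BJ)/def2-SVP in the gas phase. The blind forecast of 16.0 kcal/mol for the barrier in electronic energy above the minimum at the reactant end of the path at B3LYP-D3(BJ)/def2-SVP in the gas phase lies 0.1 kcal/mol under the calculated value and counts as a hit.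

Do B2-C8 and B2-C6 change together, or one after the other? B2-C8 reaches half of its change at 50% of the stretch of the path in which the bonds change, and B2-C6 reaches half of its change at 59% of that stretch. The blind forecast that the two bonds would change together along the path has the numbers leaning against it: they put B2-C8 ahead, though not by enough on every measure for a firm call.

Now look once more at B2 with C8 and C6: 97% into the stretch of the path in which the bonds change, the electronic energy at B3LYP-D3(BJ)/def2-SVP in the gas phase stands at 8.3 kcal/mol above the minimum at the reactant end of the path; B2-C8 is 1.61 Å long (bond order 0.89), B2-C6 is 2.56 Å long (0.14).

The point at 97% of that stretch is not the path's end: its energy stands 3.3 kcal/mol above the minimum at the product end of the path. This step has a reaction energy in electronic energy between the minima at the two ends of the path at B3LYP-D3(BJ)/def2-SVP in the gas phase that comes to 5.0 kcal/mol.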